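In the step `CO[C:3](C)(C)[C:2](=O)[N:5]=[N+:6]=[N-:8]>>CO[C:3](C)(C)[N:5]=[C:2]=O.[N:6]#[N:8]`, the reacting atoms sit in one chain: C3 carries a methoxy group and two methyl groups, C2 next to it is a carbonyl carbon, and N5 is the nitrogen of the azide group bonded to C2. As drawn, from left to right, this step is a Curtius rearrangement. The reactant `CO[C:3](C)(C)[C:2](=O)[N:5]=[N+:6]=[N-:8]` is an acyl azide; its azide group is a chain of three nitrogens, N5, N6 and N8, drawn with a formal positive charge on N6 and a formal negative charge on N8. The product side holds two molecules. One, `CO[C:3](C)(C)[N:5]=[C:2]=O`, is an isocyanate; the other, `[N:6]#[N:8]`, is dinitrogen, made up of N6 and N8 and drawn with no formal charge. One bond is new: C3-N5 forms, joining the carbon that bears the methoxy group to the nitrogen. Two bonds are gone: C3-C2 breaks, and N5-N6 breaks. The drawing also shows two changes of bond order. C2-N5, single in the reactant, rises to a double bond, which leaves C2 with double bonds to N5 and to its oxygen. N6-N8, double in the reactant, rises to a triple bond. Geometries, harmonic frequencies and energies are all computed at B3LYP-D3(BJ)/def2-SVP in the gas phase; the class is one in which one molecule becomes two; for both reaction energies the reactant side's energy is taken off the product side's: a difference between the separate, relaxed molecules of the two sides; each species counts as an ideal gas at 1 atm, 298.15 K. This step's reaction energy is -50.0 kcal/mol in electronic energy and -62.5 kcal/mol in free energy: a correction of -12.5 kcal/mol. One molecule ends as two, so vibration has turned into free motion: the entropy term alone comes to -11.0 kcal/mol; beside the entropy term stands -1.5 kcal/mol of zero-point energy and thermal enthalpy. Across all classes, over 8,144 computed steps in which one molecule becomes two (none larger than 24 non-hydrogen atoms), around a median of -15.1 kcal/mol, four in five of the corrections lie from -17.1 kcal/mol to -13.3 kcal/mol; without a class to go by, the estimate is the electronic reaction energy less 15.1 kcal/mol, give or take 2.0 kcal/mol. That margin comes from the steps counted, most of which lose a small molecule, and does not hold for every class: many steps that split a molecule take off about 18 kcal/mol. In this one class 224 steps are counted: median correction -12.7 kcal/mol, four fifths of them between -13.3 kcal/mol and -12.0 kcal/mol; this step's own correction lies inside that range. Knowing the class sharpens the estimate: take 12.7 kcal/mol off the electronic reaction energy of a further step to reach the one in free energy, margin 0.7 kcal/mol, that range's farthest reach from its median; a margin here is on the correction alone, not on the reaction energy's own accuracy. On this step the coarser rule gives -65.1 kcal/mol against -62.5 kcal/mol computed: 2.6 kcal/mol apart, outside the coarser rule's margin of 2.0 kcal/mol. The class's rule yields -50.0 kcal/mol less 12.7 kcal/mol, that is -62.7 kcal/mol, and leaves 0.2 kcal/mol to the computed -62.5 kcal/mol: inside the class's margin of 0.7 kcal/mol; on this step the class's rule is the closer of the two. For steps of this kind the more reliable ωB97M-V/def2-TZVP puts the electronic reaction energy about 9 kcal/mol lower than B3LYP-D3(BJ)/def2-SVP does, which would make it about -59 kcal/mol for this step.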